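`C[SiH:5](C)[O:3]/[CH:8]=[CH:1]\[CH:4]=[N:2]\c1ccccc1F`

Take the structure left of the arrow and start at silicon. It carries two methyl groups and one hydrogen, and its remaining bond goes to an oxygen, O3. That oxygen sits on C8, a carbon of a carbon-carbon double bond. At the other end of the molecule stands a nitrogen, N2, doubly bonded to C4 and carrying a phenyl ring with a fluorine on the carbon next to the point of attachment. Here is the reaction as drawn: `C[SiH:5](C)[O:3]/[CH:8]=[CH:1]\[CH:4]=[N:2]\c1ccccc1F>>C[SiH:5](C)[N:2](c1ccccc1F)/[CH:4]=[CH:1]\[CH:8]=[O:3]`.

What links O3 to N2? A chain of five atoms, counting both ends: O3, C8, C1, C4, N2. Read along it and you meet alternating bonds: single from O3 to C8, double from C8 to C1, single from C1 to C4, double from C4 to N2. O3 and C4 are drawn on the same side of the double bond between C8 and C1.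

Now look right of the arrow. What has happened to silicon? It stands on N2, and O3 has lost it. The nitrogen has three single bonds, to silicon, to C4 and to the ring. O3 is doubly bonded to C8, and C8 keeps its hydrogen, so that end of the chain is an aldehyde. The carbon-carbon double bond has moved to the middle of the chain, between C1 and C4. The ring, its fluorine and the two methyl groups keep all their bonds as drawn. So one silicon crosses from one end of the chain to the other, and the double bonds change places along the way.

How high is the saddle point of this step?

Each number in a solvent rests on single points at the gas-phase geometries, in electronic energy at B3LYP-D3(BJ)/def2-SVP, and is set against the gas phase; the barrier is counted from the minimum at the reactant end of the path; up to 0.5 kcal/mol counts as about the same. For this step the calculation finds a barrier of 6.9 kcal/mol in the gas phase. The conductor-like model lowers the barrier by 1.0 kcal/mol in acetonitrile and lowers it by 0.5 kcal/mol in toluene: the second counts as about the same as in the gas phase. SMD lowers the barrier by 1.0 kcal/mol in acetonitrile and lowers it by 0.4 kcal/mol in toluene: the second counts as about the same as in the gas phase. Which of the two continuum models is used, the conductor-like one or SMD, moves the barrier by no more than 0.5 kcal/mol for either solvent. Charges are IAO charges. The labelled atoms are the silicon Si5, the oxygen O3, the nitrogen N2 and the chain carbons C1, C4 and C8: N2-Si5 forms, O3-Si5 breaks, C4-C1 rises to a double bond, C8-O3 rises to a double bond, N2-C4 drops to a single bond and C1-C8 drops to a single bond. The labelled atoms bear about as much charge, whatever its sign, at the transition state as at the reactant end of the path. Take 100 steps computed alike whose labelled atoms bear about as much charge, signs aside, at the transition state: acetonitrile in the conductor-like model lowers the barrier in 51 of them, leaves it about the same in 33 and raises it in 16; this step is among the 51 with the lower barrier; in SMD acetonitrile lowers this step's barrier.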